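Let us begin with what the drawing gives us. Here is the reaction for the ethyl member: `CCC(=O)[N-:7][N+:3](C)=[CH2:9].FC(F)(F)C[C:5]#[CH:2]>>CCC(=O)[N:7]1[N:3](C)[CH2:9][CH:2]=[C:5]1CC(F)(F)F`. The dipole `CCC(=O)[N-:7][N+:3](C)=[CH2:9]` has a methylene end, C9, double-bonded to the cationic N3, which also bears a methyl group. Its anionic end, N7, bears a carbonyl group. The partner `[CH:2]#[C:5]CC(F)(F)F` is a terminal alkyne: C2 carries a hydrogen, and C5 carries a methylene group capped by a trifluoromethyl group. Now we write the dipole of the second member beneath it: `COC(=O)[N-:7][N+:3](C)=[CH2:9]`. The alkyne stays as it is. The one change is on the carbonyl carbon, where a methoxy group stands in place of the ethyl group. That carbon is joined to N7, so the change sits next to a reacting atom and on none of the reacting atoms itself. In both members C9-C2 and N7-C5 form, C9-N3 drops to a single bond, and C2-C5 goes from triple to double. The product `CCC(=O)N1C(CC(F)(F)F)=CCN1C` has a five-membered ring.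

What should the change do to the barrier? The forecaster reasoned that the carbonyl would hold the negative charge of N7 and damp its attack on C5. It reasoned that the methoxy oxygen would feed its lone pair into that carbonyl. N7 should then keep more of its electron density in the methoxy dipole, and its frontier orbital should sit a little higher. The forecaster expected the methoxy member to have the lower barrier. It thought the group would act only through the carbonyl, and it expected a small gap.

Throughout, energies are given in electronic energy at ωB97M-V/def2-TZVP//B3LYP-D3(BJ)/def2-SVP in the gas phase and a barrier is counted from the separated molecules, unless something else is named. The blind forecast that the methoxy member would have the lower barrier holds: the barrier in electronic energy above the separated molecules at ωB97M-V/def2-TZVP//B3LYP-D3(BJ)/def2-SVP in the gas phase for the methoxy member, 6.5 kcal/mol, is lower than that for the ethyl member, 12.2 kcal/mol. As for the size, the blind forecast of 1.2 kcal/mol for the gap by which the methoxy member would lie below the other, both barriers taken in electronic energy above the separated molecules at ωB97M-V/def2-TZVP//B3LYP-D3(BJ)/def2-SVP in the gas phase, came out 4.5 kcal/mol too small. From one member to the other, the barrier in electronic energy above the separated molecules at ωB97M-V/def2-TZVP//B3LYP-D3(BJ)/def2-SVP in the gas phase of the ethyl member lies 5.7 kcal/mol above that of the methoxy member.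

Now we turn to the transition states. N7-C5 is the new bond at the atom that carries the carbonyl group, and C9-C2 is the new bond at the methylene end. For what comes next, the charges are IAO charges and the bond orders are of Wiberg's kind, in the IAO basis, at B3LYP-D3(BJ)/def2-SVP. The two members are about the same in the mean share of their change in bond order that the two forming bonds have made, the charge on C9, the charge on N7, the charge on C2 and the charge on C5, all at the transition state. We ask next how evenly the two bonds change. The synchronicity at the transition state of the methoxy member, 0.83, is larger than that at the transition state of the ethyl member, 0.77. On the position along the path, the transition state is early in both members.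

Then we go to where the step ends, at the closed ring. There the reaction energy in electronic energy between the separate, relaxed molecules of the two sides at ωB97M-V/def2-TZVP//B3LYP-D3(BJ)/def2-SVP in the gas phase for the ethyl member, -65.3 kcal/mol, is higher than that for the methoxy member, -69.0 kcal/mol.

One last pair of numbers goes on the board. The barrier in electronic energy above the separated molecules at B3LYP-D3(BJ)/def2-SVP in the gas phase for the methoxy member, -0.1 kcal/mol, is lower than that for the ethyl member, 7.0 kcal/mol.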